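`Fc1ccc([C:7]#[N+:4][O-:8])cc1.C[C:9]#[CH:6]>>C[c:9]1[c:7](-c2ccc(F)cc2)[n:4][o:8][cH:6]1`

`Fc1ccc([C:7]#[N+:4][O-:8])cc1.Cl[C:9]#[CH:6]>>Fc1ccc(-[c:7]2[n:4][o:8][cH:6][c:9]2Cl)cc1`

Each of the two reactions drawn here, read from left to right, is a 1,3-dipolar cycloaddition of a nitrile oxide to an alkyne.

Single change between the drawings: the group on C9. It is a methyl group in the methyl member and a chlorine atom in the chloro member, making the alkyne propyne in one and chloroethyne in the other. The terminal carbon of that triple bond, C6, carries a hydrogen in both. The other partner is one nitrile oxide for both members: a benzene ring with fluorine para to C7, then the chain C7, N4, O8, with C7-N4 drawn triple, a formal plus on N4 and a formal minus on O8.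

Two bonds form in both members: C7-C9 and O8-C6. Nothing is drawn as breaking. C7-N4 and C9-C6, each triple as drawn, are double in the product. The varied group sits directly on a reacting atom: C9 is one end of the new bond C7-C9.

The products are isoxazoles, five-membered rings of C7, N4, O8, C6 and C9, with the formal charges gone. Each has the fluorophenyl ring on C7 and a hydrogen on C6. C9 bears the methyl group in the methyl member's product and chlorine in the chloro member's.

The geometries come from B3LYP-D3(BJ)/def2-SVP for both levels; both members' barriers are counted from the separated molecules; which barrier is the lower is said only for gaps over 1.0 kcal/mol; every barrier below is an electronic energy in the gas phase. At B3LYP-D3(BJ)/def2-SVP the barrier is 13.0 kcal/mol for the methyl member and 11.8 kcal/mol for the chloro member: the two lie 1.2 kcal/mol apart, and the chloro member has the lower barrier. At B3LYP-D3(BJ)/def2-TZVP the calculation gives 15.3 kcal/mol for the methyl member and 14.5 kcal/mol for the chloro member: the two lie 0.8 kcal/mol apart, too close to call. With the change of level the methyl member's barrier moves by +2.3 kcal/mol and the chloro member's by +2.7 kcal/mol; the gap, the chloro member's barrier less the methyl member's, goes from -1.2 kcal/mol to -0.8 kcal/mol: a move of 0.4 kcal/mol. Taking the counted pairs of the class together, 182 pairs of 139 reactions, 2.6 kcal/mol is the median size of a barrier's move and 0.3 kcal/mol that of a gap's; eight of ten gaps move by 0.8 kcal/mol or less; the order that is called at B3LYP-D3(BJ)/def2-SVP, in 99 pairs, stands at B3LYP-D3(BJ)/def2-TZVP in 88, is turned round in none and is too close to call in 11; this pair is among those counted. If a further pair of this class is in question, take the gap at B3LYP-D3(BJ)/def2-SVP as the estimate of the gap at B3LYP-D3(BJ)/def2-TZVP, usually to within 0.8 kcal/mol; a single barrier is another matter: its median move, 2.6 kcal/mol, is at least twice the gap's, 0.3 kcal/mol; these numbers leave aside how near either level comes to the truth. The gap of this pair moves by 0.4 kcal/mol, which lies within the 0.8 kcal/mol that covers eight cases of ten; and the order that is called at B3LYP-D3(BJ)/def2-SVP cannot be called at B3LYP-D3(BJ)/def2-TZVP.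

How often such an estimate holds was counted on some computed cases of the class; for further cases it may hold less often.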